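The reaction as drawn is `Fc1ccc([N:2]=[N+:9]=[N-:7])cc1.C[C:3]#[C:8]Br>>C[c:3]1[n:7][n:9][n:2](-c2ccc(F)cc2)[c:8]1Br`. N2 carries the fluorinated aryl ring and stands at one end of the chain N2, N9, N7, whose far end N7 carries no group. In the alkyne, C3 bears a methyl group and C8 bears the bromine. On the right, N2-C8 and N7-C3 are new bonds, so the bromine stands next to the aryl-bearing nitrogen in a product with a five-membered ring.

The step drawn here, read from left to right, is a 1,3-dipolar cycloaddition of an azide to an alkyne.

How high should the barrier be? The forecaster judged that the substituents would shift it only mildly. The forecaster reasoned that the bromine on C8 would help only weakly in this orientation because N7 would bond to C3. The forecaster argued that the methyl group on C3 would make that carbon less electrophilic and raise the barrier slightly. The para fluorine was thought to be a remote, weak perturbation.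

And the energy of the whole step? The forecaster reasoned that turning the triple bond and the azide's cumulated double bonds into a ring with two new bonds would be strongly exothermic. It reasoned that the adjacent bromine and aryl groups would trim that release slightly.

For the numbers that come now, the level is ωB97M-V/def2-TZVP//B3LYP-D3(BJ)/def2-SVP in the gas phase and the energies are given in electronic energy, unless something else is named; a barrier is counted from the separated molecules. The calculation finds a barrier in electronic energy above the separated molecules at ωB97M-V/def2-TZVP//B3LYP-D3(BJ)/def2-SVP in the gas phase that comes to 21.1 kcal/mol. On the climb to the saddle point, the blind forecast of 25.0 kcal/mol for the barrier in electronic energy above the separated molecules at ωB97M-V/def2-TZVP//B3LYP-D3(BJ)/def2-SVP in the gas phase came out 3.9 kcal/mol too high.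

Is that the only way to state the climb? A second starting point gives a barrier in electronic energy above the complex of the two partners at ωB97M-V/def2-TZVP//B3LYP-D3(BJ)/def2-SVP in the gas phase that comes to 25.5 kcal/mol.

How far apart do the two zeros lie on the geometries' own footing? Counted from the complex of the two partners the barrier in electronic energy at B3LYP-D3(BJ)/def2-SVP in the gas phase is 6.4 kcal/mol higher than counted from the separated molecules. The depth of the complex is no sharp number here: in a double-zeta basis close partners borrow each other's basis functions, and that lowers both the complex and the transition state by a few kcal/mol against the separated molecules.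

What happens when the geometries stay and the method changes? The barrier in electronic energy above the separated molecules in the gas phase, always with the saddle point and the minima on both sides as optimised at B3LYP-D3(BJ)/def2-SVP, comes to 15.3 kcal/mol at B3LYP-D3(BJ)/def2-SVP, 13.7 kcal/mol at B3LYP-D3(BJ)/6-31G(d), 18.4 kcal/mol at B3LYP-D3(BJ)/def2-TZVP and 21.1 kcal/mol at ωB97M-V/def2-TZVP. Taken one at a time, going from B3LYP-D3(BJ)/def2-SVP to B3LYP-D3(BJ)/6-31G(d)//B3LYP-D3(BJ)/def2-SVP, in electronic energy in the gas phase, lowers the barrier, counted from the separated molecules, by 1.5 kcal/mol. In the other direction, going from B3LYP-D3(BJ)/def2-SVP to B3LYP-D3(BJ)/def2-TZVP//B3LYP-D3(BJ)/def2-SVP, in electronic energy in the gas phase, raises the barrier, counted from the separated molecules, by 3.1 kcal/mol.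

Last comes the surrounding medium, in three variants. Going from the gas phase to a conductor-like polarizable continuum model of acetonitrile at B3LYP-D3(BJ)/def2-SVP, in electronic energy, raises the barrier, counted from the separated molecules, by 1.8 kcal/mol. Next, going from the gas phase to the SMD (solvation model based on density) continuum model of acetonitrile at B3LYP-D3(BJ)/def2-SVP, in electronic energy, moves the barrier, counted from the separated molecules, by 0.9 kcal/mol, which counts as about the same. Finally, going from the gas phase to the SMD (solvation model based on density) continuum model of toluene at B3LYP-D3(BJ)/def2-SVP, in electronic energy, moves the barrier, counted from the separated molecules, by 0.1 kcal/mol, which counts as about the same.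

Where does the step lead? The calculation assigns it a -68.3 kcal/mol reaction energy in electronic energy between the minima at the two ends of the path at ωB97M-V/def2-TZVP//B3LYP-D3(BJ)/def2-SVP in the gas phase. Beside this stands a -64.7 kcal/mol reaction energy in electronic energy between the minima at the two ends of the path at B3LYP-D3(BJ)/def2-SVP in the gas phase. The third figure is a -72.8 kcal/mol reaction energy in electronic energy between the separate, relaxed molecules of the two sides at ωB97M-V/def2-TZVP//B3LYP-D3(BJ)/def2-SVP in the gas phase. The blind forecast of -54.0 kcal/mol for the reaction energy in electronic energy between the separate, relaxed molecules of the two sides at ωB97M-V/def2-TZVP//B3LYP-D3(BJ)/def2-SVP in the gas phase came out 18.8 kcal/mol too high.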